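What happens in this step, read from its structures, and what does its barrier come to in two kinds of calculation?

Begin with the groups that sit on and next to the reacting atoms in the drawing: `CC[C:8](=[O:6])/[CH:1]=[C:2](/C)[O:7][C:9](=O)C1CC1>>CC/[C:8]([O:6][C:9](=O)C1CC1)=[CH:1]/[C:2](C)=[O:7]`. The step drawn here, read from left to right, is a 1,5-shift of an acyl group between the two oxygens of an enol ester of a 1,3-dicarbonyl compound.

On the left, C8 carries an ethyl group and a double bond to O6: this is a ketone carbonyl. C8 is also joined to C1, a carbon with one hydrogen, and C1 is double-bonded to C2. C2 carries a methyl group and O7, the enol oxygen, and O7 is joined to C9. C9 is the carbonyl carbon of the acyl group: it has its own doubly bonded oxygen, which stays as it is, and a cyclopropyl group. As drawn, O7 and C8 stand on the same side of the double bond between C1 and C2.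

Now the changes. The acyl group leaves O7 and arrives at O6, with C9 still bearing its oxygen and its cyclopropyl group. The new bond O6-C9 forms, and O7-C9 breaks. The other four bonds of the step change in order: C8-C1 rises to a double bond, C2-O7 rises to a double bond, O6-C8 drops to a single bond and C1-C2 drops to a single bond.

In the product, C8 now bears the ethyl group, the ester oxygen O6 and a double bond to C1, while C2 bears the methyl group and a ketone oxygen, O7. As drawn, O6 and C2 stand on the same side of the double bond between C8 and C1.

Geometries from B3LYP-D3(BJ)/def2-SVP; on them electronic energies in the gas phase, barriers from the reactant at its lowest located minimum. 14.1 kcal/mol at B3LYP/def2-SVP, 14.3 kcal/mol at B3LYP-D3(BJ)/def2-SVP: this step's barrier moves by +0.2 kcal/mol between the two. Eight of ten of the 160 steps of its class computed alike show a move between -1.7 kcal/mol and +0.3 kcal/mol, with a median of -0.1 kcal/mol: this step lies inside that span. Between B3LYP/def2-SVP and B3LYP-D3(BJ)/def2-SVP the class's median move is small, -0.1 kcal/mol: on a next step of this class computed alike it is the allowance that counts: 1.6 kcal/mol around the barrier at B3LYP/def2-SVP with the median added, as in eight of ten or more of these steps. This step's own sum, 14.0 kcal/mol, misses its barrier at B3LYP-D3(BJ)/def2-SVP by 0.3 kcal/mol: within the allowance.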